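Begin at the reactant end of the path, before any bond has started to change. What do you have in front of you? One molecule, and the whole step as drawn is `CC(C)O[C:7](=[CH2:4])[N-:1][N+:3]#[C:2]c1ccccc1>>CC(C)O[C:7]1=[N:1][N:3]=[C:2](c2ccccc2)[CH2:4]1`. The reactant on its own is `C=C([N-][N+]#Cc1ccccc1)OC(C)C`, and the product is `CC(C)OC1=NN=C(c2ccccc2)C1`. As drawn, from left to right, this step is a 1,5-electrocyclisation of an N-vinyl nitrile imine.

Now read the reactant atom by atom with me. C4 is a methylene end, carrying two hydrogens, and it is double-bonded to C7. C7 carries the isopropoxy group through its oxygen, and its third neighbour is N1. N1 bears the formal negative charge and is bonded to N3. N3 bears the formal positive charge and is joined by a triple bond to C2. C2 carries the phenyl group. You can trace a chain of five atoms, C4, C7, N1, N3 and C2, with two hydrogens at C4, one substituent each at C7 and C2, and none on either nitrogen.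

What has to happen to get from this chain to the product? Look at its two ends, C4 and C2. The new bond C2-C4 forms, and it is the one bond of the step that is absent from the reactant. Does anything break? As drawn, nothing does: each link of the chain stays in place, and some of them change their order. C7-C4 drops to a single bond. N1-C7 rises to a double bond. C2-N3, drawn triple on the left, stands double on the right. Both formal charges are gone in the product.

And how does the product read? The atoms C4, C7, N1, N3 and C2 now make a five-membered ring. C4 is a ring methylene between C2 and C7, still with its two hydrogens. C2 still carries the phenyl group, C7 still carries the isopropoxy group, and the two nitrogens are bonded to each other and carry no substituent. The new bond therefore joins the phenyl-bearing carbon C2 to C4, the neighbour of the isopropoxy-bearing carbon C7.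

Energies are electronic, at B3LYP-D3(BJ)/def2-SVP in the gas phase, counted from the minimum at the reactant end of the path; how far a bond has come means the share made of its change in Wiberg bond order between the path's two ends. The barrier comes to 13.5 kcal/mol, the reaction energy to -45.8 kcal/mol. The saddle point in numbers: C2-C4 2.49 Å (bond order 0.28). The forming bond has come 24% of its way at the saddle point; the 104 steps of its class computed alike show a median of 26%, eight of ten between 25% and 28%: this step lies at the lower edge of that span, within a point of its end. Halved at the median of their reaction energies, -39.9 kcal/mol, these steps show a median of 26% at the saddle points of the more downhill half and of 27% in the other half: within a point of each other: in this class the two halves do not part; this step is of the more downhill half. Three classes computed alike, in the order of their median reaction energies, each with that median and with the median of how far the bonds have come at its saddle points: this step's own class, 104 steps: -39.9 kcal/mol, 26%; 701 steps of the kind a 1,3-dipolar cycloaddition of a nitrile sulfide to an alkene: -34.9 kcal/mol, 27%; 495 steps of the kind a cheletropic loss of sulfur dioxide from a 3-sulfolene to a diene: +1.0 kcal/mol, 54%. On a next step of this step's class allow for 2 points to either side of the class's median: eight of ten or more of its steps lie within that. B3LYP-D3(BJ)/def2-SVP puts this step's reaction energy too high: on the same geometries ωB97M-V/def2-TZVP gives -56.5 kcal/mol. At ωB97M-V/def2-TZVP the median reaction energy for this step's class would be about -51 kcal/mol in place of -39.9 kcal/mol. At ωB97M-V/def2-TZVP the median reaction energy for the 1,3-dipolar cycloaddition of a nitrile sulfide to an alkene would be about -45 kcal/mol in place of -34.9 kcal/mol. At ωB97M-V/def2-TZVP the median reaction energy for the cheletropic loss of sulfur dioxide from a 3-sulfolene to a diene would be about +14 kcal/mol in place of +1.0 kcal/mol.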